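Which bonds are new in the step drawn here, which are gone, and what sits at the reacting atoms?

In the reactant `CC(C)[C-:8]([N+:2]#[C:4]C)[C:3](C)=[O:5]`, C8 bears an isopropyl group and is joined to N2 and to C3. C3 bears a methyl group and is the carbonyl carbon, with O5 as its oxygen. C4, the other partner of N2, also bears a methyl group. The formal charges of the reactant stand on two neighbours: minus on C8, plus on N2. The product is `CC(C)[c:8]1[n:2][c:4](C)[o:5][c:3]1C`, a neutral five-membered ring. As drawn, from left to right, this step is a ring closure of a C-acyl nitrile ylide to an oxazole. The new bond is C4-O5, and it closes the ring through C8, N2, C4, O5 and C3. No bond between two atoms is gone. In the reactant C4 has two partners, N2 and its methyl carbon, and O5 has one, C3. In the product C4 has three partners and O5 has two. In a drawing of the product with localised double bonds, C3-O5 drops to a single bond, C4-N2 drops from a triple to a double bond, and C8-C3 rises to a double bond. No ring atom bears a hydrogen.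

A reaction energy is the difference between the reactant and the product, each at its lowest located minimum; the energies are electronic, in the gas phase; both levels are run on one set of geometries, from B3LYP-D3(BJ)/def2-SVP. This step's reaction energy is -41.8 kcal/mol at B3LYP-D3(BJ)/def2-SVP and -40.0 kcal/mol at B3LYP-D3(BJ)/def2-TZVP; the shift is +1.8 kcal/mol. Among the 54 steps counted for this class, the shift has a median of +2.3 kcal/mol, eight of ten from +1.6 kcal/mol to +3.0 kcal/mol; this step, one of those counted, lies inside that span. On a further step of the class, the class's rule gives that step's reaction energy at B3LYP-D3(BJ)/def2-TZVP as the one at B3LYP-D3(BJ)/def2-SVP plus 2.3 kcal/mol, usually to within 0.7 kcal/mol, as far as that span reaches from the median; that margin is on the change of level alone. This step by the rule: -41.8 kcal/mol plus 2.3 kcal/mol comes to -39.5 kcal/mol, against -40.0 kcal/mol at B3LYP-D3(BJ)/def2-TZVP, 0.5 kcal/mol away, inside the margin; if the 2.3 kcal/mol is left out, the gap comes to 1.8 kcal/mol.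

How often such an estimate holds was counted on some computed cases of the class; for further cases it may hold less often.

With the geometries unchanged, a better level, ωB97M-V/def2-TZVP, gives this step a reaction energy of -50.8 kcal/mol.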